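`C#C[C@H:4](C)[C:9]#[N:5]`

Two bonds are at stake, C4-N5 and C4-C9, in `C#C[C@H:4](C)[C:9]#[N:5]>>C#C[C@H:4](C)[N+:5]#[C-:9]`. A carbon-nitrogen bond forms and a carbon-carbon bond breaks: this pattern the step shares with the other members of its class, steps that start from one molecule, all from two public data sets, all recomputed at one level. In the steps of one class the same bonds change and the same ones share an atom; the members have at most 10 non-hydrogen atoms. The starting molecule is a small nitrile, built from five carbons and one nitrogen. At its centre stands C4, a stereocentre that bears four different things: a hydrogen, a methyl group, an ethynyl group and the cyano group. That cyano group is made up of C9 and N5. C9 is tied to C4 by a single bond and to N5 by a triple bond, and N5 is the end atom of the chain, with no other neighbour. Neither C9 nor N5 carries a formal charge. Three atoms take part in the change: C4, C9 and N5. Both bonds in question meet at C4, and their other ends lie in the one cyano group. The two structures hold the same atoms, so one molecule becomes an isomer of itself. The single bond C4-C9 breaks, and C4-N5 forms as a new single bond to the atom that had been the end of the group. The product is an isocyanide: C4 now bears N5 in place of C9, N5 has a formal plus charge, and C9, now the end atom, has a formal minus charge. The two barriers are taken from the minimum at the reactant end of the path; one level serves throughout, B3LYP-D3(BJ)/def2-SVP in the gas phase, for geometries and harmonic frequencies too; in this class one molecule passes through the saddle point. A barrier with zero-point energy is the electronic barrier plus the change in the energy that vibrations retain at absolute zero. In electronic energy the barrier is 61.8 kcal/mol, with zero-point energy 59.7 kcal/mol: this step's correction comes to -2.1 kcal/mol. 250 steps counted for the class: a median correction of -2.1 kcal/mol, four in five between -3.1 kcal/mol and -1.7 kcal/mol; this step's correction lies inside that range. With 2.1 kcal/mol taken off, the electronic barrier met the barrier with zero-point energy within 1.0 kcal/mol in at least four of five counted steps; the same serves for a further step of the class. Here: 59.7 kcal/mol with the median correction, 59.7 kcal/mol by the calculation: 0.0 kcal/mol apart, inside the margin.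

How often such an estimate holds was counted on some computed cases of the class; for further cases it may hold less often.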